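`CO[C:2]1=[C:7](Cl)[CH2:3][S:8](=O)(=O)[CH2:4]1>>CO[C:2]([C:7](Cl)=[CH2:3])=[CH2:4].O=[S:8]=O`

`CO[C:2]1=[C:7](OC(C)C)[CH2:3][S:8](=O)(=O)[CH2:4]1>>CO[C:2]([C:7](OC(C)C)=[CH2:3])=[CH2:4].O=[S:8]=O`

Each of the two reactions drawn here, read from left to right, is a cheletropic loss of sulfur dioxide from a 3-sulfolene to a diene.

What stays the same in the chloro member and the isopropoxy member is a five-membered ring of four carbons and one sulfur, with two oxygens doubly bonded to that sulfur. S8 is bonded to the methylene carbons C3 and C4; C2 and C7 share the ring double bond, and C2 bears a methoxy group. In both reactions C3-S8 and C4-S8 break, and S8 leaves the ring with its two oxygens. As drawn, no bond forms between atoms that were unbonded. C3-C7 rises to a double bond, C2-C4 rises to a double bond, and C7-C2 drops to a single bond. The ring thus opens to a chain of four carbons, C3, C7, C2 and C4, with a methylene carbon at each end. The one group that differs stands on C7: a chlorine atom in the chloro member, an isopropoxy group attached through its oxygen in the isopropoxy member. C7 has no bond of its own to S8, but it is directly bonded to C3, which loses its bond to S8, and both of its carbon-carbon bonds change order. The products of each reaction are sulfur dioxide and a diene bearing the methoxy group on C2 and the varied group on C7.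

The two barriers have one kind of zero: the reactant at its lowest located minimum; the geometries come from B3LYP-D3(BJ)/def2-SVP for both levels; no lower barrier is named where the two lie within 1.0 kcal/mol; the barriers are told in electronic energy, in the gas phase. For the chloro member the barrier at B3LYP-D3(BJ)/def2-SVP is 19.2 kcal/mol, for the isopropoxy member it is 18.1 kcal/mol; the isopropoxy member's is the lower by 1.1 kcal/mol. The barriers at ωB97M-V/def2-TZVP are 32.1 kcal/mol for the chloro member and 32.4 kcal/mol for the isopropoxy member; with 0.3 kcal/mol between the two, the barriers are too close to call. Going from B3LYP-D3(BJ)/def2-SVP to ωB97M-V/def2-TZVP, the barrier of the chloro member moves by +12.9 kcal/mol, that of the isopropoxy member by +14.3 kcal/mol; the isopropoxy member's barrier less the chloro member's makes a gap of -1.1 kcal/mol before the change and of +0.3 kcal/mol after, a move of 1.4 kcal/mol. For the 397 pairs counted in this class, which 293 reactions make up, 13.9 kcal/mol is the median size of a barrier's move and 0.6 kcal/mol that of a gap's; eight of ten gaps move by 1.1 kcal/mol or less; where the gap is called at B3LYP-D3(BJ)/def2-SVP, in 225 pairs, the order holds at ωB97M-V/def2-TZVP in 188, turns in none and is too close to call in 37; this pair is among those counted. When a further pair of the class is taken up, the gap at ωB97M-V/def2-TZVP is usually found within 1.1 kcal/mol of the gap at B3LYP-D3(BJ)/def2-SVP; the barriers themselves move at least twice as far: 13.9 kcal/mol in the median against 0.6 kcal/mol; the 1.1 kcal/mol comes from the spread of the gaps' moves and holds nothing of the error of either level. This pair's own move of the gap, 1.4 kcal/mol, lies beyond the 1.1 kcal/mol of eight in ten; the order of the two is called at B3LYP-D3(BJ)/def2-SVP and too close to call at ωB97M-V/def2-TZVP.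

How often such an estimate holds was counted on some computed cases of the class; for further cases it may hold less often.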